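`C=C[N:8]=[N+:9]=[N-:3].C[C:4](C(=O)C(F)(F)F)=[CH2:7]`

If N8-C7 and N3-C4 have to be made in `C=C[N:8]=[N+:9]=[N-:3].C[C:4](C(=O)C(F)(F)F)=[CH2:7]>>C=C[N:8]1[N:9]=[N:3][C@:4](C)(C(=O)C(F)(F)F)[CH2:7]1`, what has to give way, and what are the molecules on the two sides?

The step drawn here, read from left to right, is a 1,3-dipolar cycloaddition of an azide to an alkene.

Take the left side molecule by molecule. The azide, `C=C[N:8]=[N+:9]=[N-:3]`, is a chain of three nitrogen atoms, N8, N9 and N3, with a vinyl group on N8; N9 carries a formal positive charge and N3 a formal negative charge. Its partner, `[CH2:7]=[C:4](C)C(=O)C(F)(F)F`, is an alkene. Its C7 end is a methylene end with two hydrogens, and its C4 end bears a methyl group and a carbonyl group whose carbon holds a trifluoromethyl group. The product, `C=C[N:8]1[CH2:7][C@@:4](C)(C(=O)C(F)(F)F)[N:3]=[N:9]1`, is one molecule with no formal charges: the two new bonds close a ring of five atoms, N8, N9, N3, C4 and C7. As for what gives way, no bond breaks outright as drawn. N8-N9 drops to a single bond, and C7-C4 drops to a single bond. Inside the ring, N9 and N3 are joined by a double bond. C4 now bears four different groups and is drawn with a defined configuration.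

By reaction energy is meant the difference between the separate, relaxed molecules of the two sides; the comparison is of electronic energies in the gas phase; the geometries come from B3LYP-D3(BJ)/def2-SVP and stay the same at both levels. For this step the calculation gives a reaction energy of -19.7 kcal/mol at B3LYP/def2-SVP and of -26.2 kcal/mol at B3LYP-D3(BJ)/def2-SVP; the shift is -6.5 kcal/mol. Within the class, over 636 counted steps, shifts run from -9.2 kcal/mol to -6.0 kcal/mol in eight cases of ten, with a median of -7.5 kcal/mol; among those counted, this step lies inside that span. As to a further step of the class, the class's rule gives its reaction energy at B3LYP-D3(BJ)/def2-SVP as the one at B3LYP/def2-SVP less 7.5 kcal/mol, with a margin of 1.7 kcal/mol (how far the span above reaches from its median); the margin tells how well the one level can stand in for the other in this class, not how accurate either is. Applied to this step, the rule turns -19.7 kcal/mol into -27.2 kcal/mol (less 7.5 kcal/mol); the calculation at B3LYP-D3(BJ)/def2-SVP has -26.2 kcal/mol, 1.0 kcal/mol away, inside the margin.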